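Start with the ring of five reacting atoms at the saddle point of this reaction: `CC/[CH:3]=[N+:6](/C)[CH2-:8].CO/[CH:4]=[CH:7]/C>>CC[C@@H:3]1[N:6](C)[CH2:8][C@@H:7](C)[C@@H:4]1OC`. As drawn, from left to right, this step is a 1,3-dipolar cycloaddition of an azomethine ylide to an alkene. What does each molecule bring to that ring? The azomethine ylide brings the chain C3, N6, C8. C3 bears an ethyl group and a hydrogen and is drawn double-bonded to N6; N6 carries a methyl group and the formal positive charge; C8 is a methylene end with the formal negative charge. The alkene brings C4 and C7, joined by a trans double bond. C4 bears a methoxy group and a hydrogen, C7 a methyl group and a hydrogen. Which bonds change? C3-C4 forms and C8-C7 forms, C3-N6 drops to a single bond, and C4-C7 drops to a single bond. The saddle point is endo, with the methyl group on C7 as the reference group. What is new in the product? You get a saturated ring of five atoms, with the formal charges gone from N6 and C8. The two barriers are taken from the separated molecules; one level serves throughout, B3LYP-D3(BJ)/def2-SVP in the gas phase, for geometries and harmonic frequencies too; in this class two molecules meet at the saddle point. The energy that vibrations keep at absolute zero, the zero-point energy, differs between starting point and saddle point: that difference is added to the electronic barrier. A correction of +1.9 kcal/mol leads from this step's barrier of 3.5 kcal/mol in electronic energy to 5.4 kcal/mol with zero-point energy. +1.5 kcal/mol is the median correction over 170 of the class's steps, and +1.1 kcal/mol to +1.9 kcal/mol holds four in five of them; the step told here lies at the upper end of that range. Expect a further step's barrier with zero-point energy to be its electronic barrier plus 1.5 kcal/mol, with a margin of 0.4 kcal/mol, as in at least four of five counted steps of the class. Tried on this step: 3.5 kcal/mol and 1.5 kcal/mol add up to 5.0 kcal/mol; the calculation gives 5.4 kcal/mol: 0.4 kcal/mol off, inside the margin.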